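`C/[C:6](=C(/[O-])O)[N+:4]([C:8](N)=O)=[CH2:2]`

Notes to self on the carbamoyl shift. The atoms that matter make a ring of three at the transition state: C2, N4 and C8. In the reactant `C/[C:6](=C(/[O-])O)[N+:4]([C:8](N)=O)=[CH2:2]` the nitrogen N4 carries a formal positive charge and holds three carbon neighbours. These are the methylene carbon C2 through a drawn double bond, the carbonyl carbon C8 of the amide group through a single bond, and C6 through a single bond. C6 in turn is drawn with a double bond to the carbon that bears the hydroxyl group and the negatively charged oxygen. In the product `C/[C:6](C(=O)O)=[N:4]\[CH2:2][C:8](N)=O` the formal charges are gone, the amide group sits on C2, and a carboxylic acid group hangs on C6.

Bookkeeping from the drawings: C2-C8 forms, C8-N4 breaks, C6-N4 rises to a double bond, C2-N4 drops to a single bond, the bond from C6 to the carbon that bears the hydroxyl group drops to a single bond, and that carbon's bond to the negatively charged oxygen rises to a double bond. So the amide carbon moves from the nitrogen to the neighbouring carbon, and the three atoms close the small ring only in passing.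

Questions to carry along the path. How high is the climb? Where in the stretch of bond changes does the transition state lie? Do C8-N4 and C2-C8 change together or one after the other? Does the path have any stop on the way?

Conventions before any numbers: bond orders are Wiberg bond orders in the IAO basis, and energies are given in electronic energy at B3LYP-D3(BJ)/def2-SVP in the gas phase, unless something else is named, and a barrier is counted from the minimum at the reactant end of the path.

On the shape of the whole thing, the path runs in one stage.

Start on the reactant side of the top and look at the distance from C8 to each of its two partners. The calculation gives that at 27% of the stretch of the path in which the bonds change the electronic energy at B3LYP-D3(BJ)/def2-SVP in the gas phase is 32.9 kcal/mol above the minimum at the reactant end of the path, with C2-C8 at 2.05 Å (bond order 0.24), C8-N4 at 1.69 Å (0.59).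

Next question is where the top is. The calculation finds that the transition state comes at 38% of the stretch of the path in which the bonds change, and judged by how far the bond changes have come, the transition state is central. For the two bonds of the migrating carbon, at the transition state, C8-N4 and C2-C8 are about equally far along. The crossing marks of the two bonds are worth writing down as well: C8-N4 is half changed at 41% of the stretch of the path in which the bonds change, and C2-C8 is half changed at 43% of that stretch.

Now the height. For the path itself the calculation gives a barrier in electronic energy above the minimum at the reactant end of the path at B3LYP-D3(BJ)/def2-SVP in the gas phase that comes to 35.5 kcal/mol. On the same geometries it gives a barrier in electronic energy above the minimum at the reactant end of the path at ωB97M-V/def2-TZVP//B3LYP-D3(BJ)/def2-SVP in the gas phase that comes to 34.4 kcal/mol.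

Last, go over to the product side and check the same two distances around C8, plus what is left of the energy. There the calculation gives that at 74% of the stretch of the path in which the bonds change the electronic energy at B3LYP-D3(BJ)/def2-SVP in the gas phase is 14.4 kcal/mol above the minimum at the reactant end of the path, with C2-C8 at 1.69 Å (bond order 0.79), C8-N4 at 1.98 Å (0.12).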